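The forecaster pictured a ring of six atoms in which two groups change hands at once. To the forecaster one partner gives away an ethyl group and a hydrogen, and it reasoned that the carbon-nitrogen double bond of the other partner takes them up at its two ends. The forecaster reasoned that a hydrogen bridges two atoms cheaply. The forecaster thought that an alkyl carbon does this poorly, and it reasoned that this carbon would sit between its old and its new neighbour with two weak partial bonds. The barrier was therefore expected to exceed what a double hydrogen transfer would cost, and the forecaster thought that the bonds gained in the products would take something off it. The forecaster expected the breaking bond from the ethyl carbon to nitrogen to be stretched at the saddle point, and it expected the hydrogen to sit between its two nitrogens. The forecaster judged that the awkward carbon transfer would balance the geometry, and it concluded that the transition state would be central.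

Now the structures as drawn. The reactants are `[NH:8]=[CH2:5]` and `C[CH2:1][NH:6][NH2:9]`; the products are `C[CH2:1][CH2:5][NH2:8]` and `[H]/[N:9]=[N:6]\[H]`. Four bonds change as drawn: C5-C1 forms, N8-H9 forms, C1-N6 breaks and H9-N9 breaks. The six atoms C1, N6, N9, H9, N8 and C5 make up the ring at the transition state.

For the geometry of that ring the calculation gives 2.50 Å for C5-C1 and 1.23 Å for N8-H9 and 2.38 Å for C1-N6 and 1.32 Å for H9-N9 at the transition state. A word on terms: by bond order is meant the Wiberg bond order in the IAO basis, by charge the IAO charge, at B3LYP-D3(BJ)/def2-SVP on the data set's geometries. On the two bonds at the ethyl carbon the calculation gives C5-C1 with a bond order of 0.29 at the transition state and C1-N6 with a bond order of 0.38. On the two bonds at the hydrogen it gives N8-H9 with a bond order of 0.49 and H9-N9 with a bond order of 0.41. On the two forming bonds: N8-H9 is further along than C5-C1 at the transition state. On the two bonds at C1: C1-N6 is further along than C5-C1 at the transition state. In shares of the change, C5-C1 has made 30% of its change in bond order at the transition state, and C1-N6 has made 62% of its change in bond order. For the ring as a whole, the four forming and breaking bonds have made 50% of their change in bond order on average. The calculation also gives a synchronicity of 0.87 at the transition state.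

Next, how high the saddle point stands. On the convention: what follows is electronic energy at B3LYP-D3/TZVP in the gas phase wherever nothing else is named, with each barrier counted from the separate reactants, each as the data set optimised it on its own. Bond orders and charges are ours, at B3LYP-D3(BJ)/def2-SVP on the geometries of the RGD1 data set; the energies are that set's own, at B3LYP-D3/TZVP; the set assigned the saddle point to this reaction with a trained classifier, and it reports no path followed from it at a DFT level. For the forward direction the calculation gives a barrier in electronic energy at B3LYP-D3/TZVP in the gas phase (above the separate reactants, each as the data set optimised it on its own) that comes to 66.2 kcal/mol. Between the two sides it gives a reaction energy of 2.4 kcal/mol in electronic energy at B3LYP-D3/TZVP in the gas phase (between the molecules of the two sides, each as the data set optimised it on its own). For the way back it gives a reverse barrier in electronic energy at B3LYP-D3/TZVP in the gas phase (above the separate products, each as the data set optimised it on its own) that comes to 63.8 kcal/mol.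

That leaves the four verdicts, item by item. On the barrier: the blind forecast of 39.0 kcal/mol for the barrier in electronic energy at B3LYP-D3/TZVP in the gas phase (above the separate reactants, each as the data set optimised it on its own) lies 27.2 kcal/mol under the calculated value. On the bond from the ethyl carbon to nitrogen: the blind forecast of 2.12 Å for C1-N6 at the transition state is 0.26 Å shorter than the calculated value. On the bond from the hydrogen to its old nitrogen: the forecast of 1.30 Å for H9-N9 is 0.02 Å shorter than the calculated value and counts as a hit. On the look of the saddle point: the blind forecast that the transition state would be central holds: this is a central transition state.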